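`[cH:11]1[cH:9][cH:1][n:6][n:10][cH:4]1.C[C:5](C)=[CH2:2]`

Two bonds have to be made, C1-C2 and C4-C5, and the drawing marks none for breaking: `[cH:11]1[cH:9][cH:1][n:6][n:10][cH:4]1.C[C:5](C)=[CH2:2]>>C[C:5]1(C)[C@@H:4]2[CH:11]=[CH:9][C@@H:1]([N:6]=[N:10]2)[CH2:2]1`.

The step drawn here, read from left to right, is a Diels-Alder reaction of an azine with an alkene or allene.

Let us walk round the two partners on the board. On the left we have `[cH:11]1[cH:9][cH:1][n:6][n:10][cH:4]1`, a ring of six atoms with two neighbouring nitrogens. Going round it by the labels, N6 is joined to N10, C1 is joined to N6 and C4 is joined to N10, while C9 stands on C1 and C11 stands on C4. The other partner is `[CH2:2]=[C:5](C)C`. Its C2 is the methylene end, its C5 carries the two methyl groups, and C2-C5 is the double bond. We connect C1 to C2 and C4 to C5.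

In the drawing of the product, `C[C:5]1(C)[CH2:2][C@H:1]2[CH:9]=[CH:11][C@@H:4]1[N:10]=[N:6]2`, we count three bridges between C1 and C4: one through N6 and N10, one through C9 and C11, and one through C2 and C5. Reading the drawing bond by bond, C2-C5 drops to a single bond, and N6-N10 and C11-C9 each rise to a double bond. C1-N6 and N10-C4 drop to a single bond, as do C9-C1 and C11-C4. What the drawing leaves open is the height and the place of the climb, and we take those up in turn.

Two conventions come next. For the energies, unless something else is named, an energy here is an electronic energy at B3LYP-D3(BJ)/def2-SVP in the gas phase and a barrier is counted from the complex of the two partners. For the bonds, by bond order is meant the Wiberg bond order in the IAO basis.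

We look at C1 and C2, and at C4 and C5. How far apart do they stand on the climb, and what energy goes with that? 26% into the stretch of the path in which the bonds change, the electronic energy at B3LYP-D3(BJ)/def2-SVP in the gas phase stands at 23.6 kcal/mol above the complex of the two partners; C1-C2 is 2.33 Å long (bond order 0.17), C4-C5 is 2.46 Å long (0.13).

We stay with the same atoms. Where does the transition state lie? The transition state comes at 52% of the stretch of the path in which the bonds change. How far have the two forming bonds come there? Early or late is judged here by the bond orders: on average the two forming bonds have come 44% of their way at the transition state (early under 40%, late over 60%), which makes it central; the place on the way, in per cent of the stretch, is a second measure. How high does the transition state stand? The calculation gives a barrier of 30.6 kcal/mol at B3LYP-D3(BJ)/def2-SVP in the gas phase, in electronic energy, above the complex of the two partners. Beside it stands a barrier of 32.0 kcal/mol at ωB97M-V/def2-TZVP//B3LYP-D3(BJ)/def2-SVP in the gas phase, in electronic energy, above the complex of the two partners.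

Along the path the bonds change in one stage.

Now we take C1, C2, C4 and C5 once more, on the stretch past the transition state. 73% into the stretch of the path in which the bonds change, the electronic energy at B3LYP-D3(BJ)/def2-SVP in the gas phase stands at 23.4 kcal/mol above the complex of the two partners; C1-C2 is 1.82 Å long (bond order 0.76), C4-C5 is 2.03 Å long (0.62).

The point at 73% of that stretch is not the path's end: its energy stands 23.6 kcal/mol above the minimum at the product end of the path. The calculation finds a reaction energy of -0.2 kcal/mol at B3LYP-D3(BJ)/def2-SVP in the gas phase, in electronic energy, between the minima at the two ends of the path. B3LYP-D3(BJ)/def2-SVP puts this step's reaction energy too high: on the same geometries ωB97M-V/def2-TZVP gives -6.6 kcal/mol.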